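Let us start with what is drawn on the board. One partner is `O=[C:8]=[CH:4]F`: C8 carries the oxygen and is doubly bonded to C4, and C4 carries a fluorine and a hydrogen. The other partner is `C[C:7]1=[CH:2]C1`, a three-membered ring whose double bond joins C7 and C2. C7 bears the methyl group, C2 bears only a hydrogen, and the remaining ring atom is a methylene group.

Both partners offer a pair of doubly bonded carbons, and a four-membered ring closes across them. We can lay the pairs against each other in two ways, and that is our fork. On path 2 the bonds C8-C2 and C4-C7 form, giving `C[C@:7]12C[C@H:2]1[C:8](=O)[C@@H:4]2F`. On path 1 the bonds C8-C7 and C4-C2 form, giving `C[C@]12C[C@H]1[C@H](F)C2=O`. Either way the carbonyl group and the fluorine-bearing carbon end up as neighbours in the new ring, fused to the old three-membered one. What differs is which of them sits next to the methyl-bearing carbon.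

What would one say from the structures alone? The forecaster reasoned that C8 is the electrophilic centre and that the ring double bond would attack it as a nucleophile. It reasoned that the methyl group should let C7 carry developing positive charge best. The attack should then go through C2, and C4 would close onto C7 afterwards. The forecaster thought that the reversed arrangement would put that charge on the unsubstituted carbon and would forgo the help of the methyl group. It reasoned also that C8 would tolerate a substituted partner poorly, while C4 should be more forgiving toward C7. The forecaster expected that path 2 would have the advantage.

Now we need a convention for the energies: what follows is electronic energy at ωB97M-V/def2-TZVP on geometries from B3LYP-D3(BJ)/def2-SVP in the gas phase wherever nothing else is named, with each barrier counted from the separated molecules. On the ranking of the two: the blind forecast that path 2 would have the lower barrier holds: the barrier in electronic energy above the separated molecules at ωB97M-V/def2-TZVP//B3LYP-D3(BJ)/def2-SVP in the gas phase on path 2, 5.6 kcal/mol, is lower than that on path 1, 9.1 kcal/mol. The blind forecast of 4.0 kcal/mol for the gap by which path 2 would lie below the other, both barriers taken in electronic energy above the separated molecules at ωB97M-V/def2-TZVP//B3LYP-D3(BJ)/def2-SVP in the gas phase, came out 0.5 kcal/mol too large, which counts as a hit.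

With that on the board, we walk each path to its saddle point, beginning with path 2. The optimised structure there has 2.74 Å for C4-C7 and 1.95 Å for C8-C2 at the transition state of path 2. For anything beyond lengths we need one definition: by bond order is meant the Wiberg bond order in the IAO basis, at B3LYP-D3(BJ)/def2-SVP. On that scale the two forming bonds have made 25% of their change in bond order on average at the transition state of path 2, and C8-C2 is further along than C4-C7 at the transition state of path 2.

We turn to path 1 and ask the same questions. Its saddle point shows 2.78 Å for C4-C2 and 1.80 Å for C8-C7 at the transition state of path 1. Here C8-C7 is further along than C4-C2 at the transition state of path 1. So the bond to C8 is the one to watch in each arrangement. As for the position along the way, the transition state is early in both paths.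

Next we set the two saddle points side by side, one question at a time. How far have the new bonds come? In the calculation the mean share of their change in bond order that the two forming bonds have made at the transition state of path 1, 32%, is larger than that at the transition state of path 2, 25%. How evenly do the two bonds of each pair move? We find that the synchronicity at the transition state of path 2, 0.52, is larger than that at the transition state of path 1, 0.45.

What about the product side? Computed for both, the reaction energy in electronic energy between the separate, relaxed molecules of the two sides at ωB97M-V/def2-TZVP//B3LYP-D3(BJ)/def2-SVP in the gas phase on path 1, -66.4 kcal/mol, and that on path 2, -66.4 kcal/mol, are about the same.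

That leaves the verdict from the common zero. Between the two arrangements, path 2 is favoured over path 1, of the paths computed, and the barrier in electronic energy above the separated molecules at ωB97M-V/def2-TZVP//B3LYP-D3(BJ)/def2-SVP in the gas phase of path 2 lies 3.5 kcal/mol below that of path 1.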